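What can be read off the structures before anything is computed? The reaction as drawn is `C/[CH:7]=[N+:1](/C)[O-:3].CC(=O)OCC[C:6]#[CH:8]>>CC(=O)OCC[C:6]1=[CH:8][C@H:7](C)[N:1](C)[O:3]1`. C7 carries a methyl group and a hydrogen and is double-bonded to N1, which bears a second methyl group, the positive formal charge and the negatively charged O3. C8 is the terminal alkyne carbon with its hydrogen, and from C6 a chain of two methylene groups leads to the ester group.

The step drawn here, read from left to right, is a 1,3-dipolar cycloaddition of a nitrone to an alkyne.

Which bonds must change? Two new bonds form, C7-C8 and O3-C6, and C7-N1 drops to a single bond. In the product, C6 and C8 are joined by a double bond.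

What could be foreseen from this alone? The forecaster reasoned that the methyl groups would leave the character of the nitrone unchanged. The forecaster reasoned that the ester group was too remote to conjugate with the triple bond, so it judged the alkyne unactivated. With no strong push-pull pairing, a moderate frontier-orbital gap would be expected. The forecaster reasoned that additions to simple alkynes would be slower than additions to activated alkenes. The reaction should run strongly downhill, since two new sigma bonds would replace two pi bonds. The forecaster reasoned that the lost nitrone delocalization would offset part of that gain.

How high is the climb? A number needs a convention first. Unless something else is named, barriers are counted from the separated molecules and given in electronic energy, in the gas phase, at ωB97M-V/def2-TZVP//B3LYP-D3(BJ)/def2-SVP. On this footing the calculation arrives at a barrier of 12.3 kcal/mol at ωB97M-V/def2-TZVP//B3LYP-D3(BJ)/def2-SVP in the gas phase, in electronic energy, above the separated molecules. On the height of the climb: the blind forecast of 17.0 kcal/mol for the barrier in electronic energy above the separated molecules at ωB97M-V/def2-TZVP//B3LYP-D3(BJ)/def2-SVP in the gas phase was 4.7 kcal/mol too high.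

Can the count start elsewhere? The two partners also form a complex, and that minimum is a starting point of its own. Counted from there, the step shows a barrier of 20.7 kcal/mol at ωB97M-V/def2-TZVP//B3LYP-D3(BJ)/def2-SVP in the gas phase, in electronic energy, above the complex of the two partners.

How far apart do the two zeros lie on the geometry's own level? Counted from the complex of the two partners the barrier in electronic energy at B3LYP-D3(BJ)/def2-SVP in the gas phase is 12.1 kcal/mol higher than counted from the separated molecules. One caution: in a basis of this size each partner borrows the other's basis functions once the two are close, which lowers the complex and the transition state by a few kcal/mol against the separated molecules (basis-set superposition).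

What happens when the geometries stay fixed and only the method of the energy is exchanged? With the saddle point and the minima on both sides kept as optimised at B3LYP-D3(BJ)/def2-SVP, the barrier in electronic energy above the separated molecules in the gas phase comes to 5.6 kcal/mol at B3LYP-D3(BJ)/def2-SVP, 5.4 kcal/mol at B3LYP-D3(BJ)/6-31G(d), 12.0 kcal/mol at M06-2X/6-311+G(d,p), 8.6 kcal/mol at M06-2X/6-31G(d) and 12.3 kcal/mol at ωB97M-V/def2-TZVP. Each alternative can then be held against the starting level. In electronic energy in the gas phase, the change from B3LYP-D3(BJ)/def2-SVP to B3LYP-D3(BJ)/6-31G(d)//B3LYP-D3(BJ)/def2-SVP moves the barrier, counted from the separated molecules, by 0.2 kcal/mol: the two values count as about the same. In electronic energy in the gas phase, the change from B3LYP-D3(BJ)/def2-SVP to M06-2X/6-31G(d)//B3LYP-D3(BJ)/def2-SVP raises the barrier, counted from the separated molecules, by 3.0 kcal/mol. In electronic energy in the gas phase, the change from B3LYP-D3(BJ)/def2-SVP to M06-2X/6-311+G(d,p)//B3LYP-D3(BJ)/def2-SVP raises the barrier, counted from the separated molecules, by 6.4 kcal/mol.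

What do surroundings do to the count? Four continuum calculations address that question. At B3LYP-D3(BJ)/def2-SVP, in electronic energy, a conductor-like polarizable continuum model of toluene in place of the gas phase raises the barrier, counted from the separated molecules, by 3.1 kcal/mol. At B3LYP-D3(BJ)/def2-SVP, in electronic energy, the SMD (solvation model based on density) continuum model of toluene in place of the gas phase raises the barrier, counted from the separated molecules, by 3.3 kcal/mol. The remaining pair concerns the second solvent. At B3LYP-D3(BJ)/def2-SVP, in electronic energy, a conductor-like polarizable continuum model of acetonitrile in place of the gas phase raises the barrier, counted from the separated molecules, by 5.5 kcal/mol. At B3LYP-D3(BJ)/def2-SVP, in electronic energy, the SMD (solvation model based on density) continuum model of acetonitrile in place of the gas phase raises the barrier, counted from the separated molecules, by 5.1 kcal/mol.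

Where does the step lead? The path ends with a reaction energy of -42.3 kcal/mol at ωB97M-V/def2-TZVP//B3LYP-D3(BJ)/def2-SVP in the gas phase, in electronic energy, between the minima at the two ends of the path. The starting level gives a reaction energy of -39.5 kcal/mol at B3LYP-D3(BJ)/def2-SVP in the gas phase, in electronic energy, between the minima at the two ends of the path. The two sides show a reaction energy of -50.7 kcal/mol at ωB97M-V/def2-TZVP//B3LYP-D3(BJ)/def2-SVP in the gas phase, in electronic energy, between the separate, relaxed molecules of the two sides. The blind forecast of -40.0 kcal/mol for the reaction energy in electronic energy between the separate, relaxed molecules of the two sides at ωB97M-V/def2-TZVP//B3LYP-D3(BJ)/def2-SVP in the gas phase was 10.7 kcal/mol too high.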